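What does this step make of its reactant, bond by bond? In the reactant `C[S@:2](=[O:7])[S:3][CH:9](c1ccncc1)c1ccncc1`, a methyl group and the doubly bonded oxygen O7 sit on S2, and S3 links S2 to C9. C9 carries H9 and two pyridine rings, each joined through the ring carbon opposite its nitrogen. The reaction as drawn is `C[S@:2](=[O:7])[S:3][CH:9](c1ccncc1)c1ccncc1>>C[S:2][OH:7].c1cc([C:9](c2ccncc2)=[S:3])ccn1`. As drawn, from left to right, this step is a syn elimination of a thiosulfinate over five centres, giving a thiocarbonyl compound and a sulfenic acid. The reactant is the thiosulfinate, with its two sulfur atoms bonded directly to each other. O7 carries no hydrogen in this molecule, and H9 is the one hydrogen on C9. The two pyridine rings on C9 are alike as drawn, and the one stereocentre drawn in the reactant is S2. On the product side, the sulfenic acid `C[S:2][OH:7]` has the methyl group on S2, with S2 bound to O7 and O7 bound to the former H9. The thiocarbonyl compound `[S:3]=[C:9](c1ccncc1)c1ccncc1` has S3 doubly bonded to C9, and its C9 bears the two pyridine rings and no hydrogen. Neither product has a stereocentre drawn. H9-O7 forms. C9-H9 breaks, and S2-S3 breaks. C9-S3 rises to a double bond, and S2-O7 drops to a single bond. At the transition state, the reacting atoms H9, C9, S3, S2 and O7 form a ring of five atoms. A reaction energy is the difference between the separate, relaxed molecules of the two sides; the geometries come from B3LYP-D3(BJ)/def2-SVP and stay the same at both levels; the energies are electronic, in the gas phase. The reaction energy of this step is 11.3 kcal/mol at B3LYP-D3(BJ)/def2-SVP, 17.6 kcal/mol at ωB97M-V/def2-TZVP; that is a shift of +6.3 kcal/mol. In this class, with 83 steps counted, the median shift is +4.9 kcal/mol and eight of ten fall between +2.8 kcal/mol and +6.3 kcal/mol; among those counted, this step lies at the upper end of that span. For a further step of this class, add 4.9 kcal/mol to the value at B3LYP-D3(BJ)/def2-SVP, and the result estimates its reaction energy at ωB97M-V/def2-TZVP, with a margin of 2.1 kcal/mol, as far as that span reaches from the median; the margin is on the shift between the two levels alone, not on how accurate either level is. Applied to this step, the rule turns 11.3 kcal/mol into 16.2 kcal/mol (plus 4.9 kcal/mol), against 17.6 kcal/mol at ωB97M-V/def2-TZVP; 1.4 kcal/mol apart, inside the margin.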